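How far along its path does the saddle point of this step lie, and where does that stand among the other steps of its class?

Start at the reactant end of the path, where no bond has started to change and the two molecules stand as drawn: `O=C=CC(=O)c1cccc(Cl)c1` and `O=CC(F)(F)F`. With labels on the reacting atoms, the step reads `Clc1cccc([C:5]([CH:10]=[C:2]=[O:9])=[O:1])c1.FC(F)(F)[CH:7]=[O:3]>>FC(F)(F)[C@H:7]1[O:1][C:5](c2cccc(Cl)c2)=[CH:10][C:2](=[O:9])[O:3]1`. The step drawn here, read from left to right, is a [4+2] cycloaddition of an alpha-oxoketene with a carbonyl compound to a 1,3-dioxin-4-one.

Take the first molecule atom by atom. C5 is a ketone carbon: it holds O1 by a double bond, and it bears a meta-chlorophenyl ring on one side and C10 on the other. C10 carries one hydrogen and is doubly bonded to C2, and C2 is doubly bonded to O9. The atoms C10, C2 and O9 are the ketene unit. The four atoms O1, C5, C10 and C2 are the chain that enters the new ring.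

The second molecule is trifluoroacetaldehyde. Its carbon C7 is doubly bonded to O3 and bears a hydrogen and a trifluoromethyl group. These two atoms, C7 and O3, complete the new ring.

Now read across the arrow. Two bonds form: O1-C7 joins the ketone oxygen to the aldehyde carbon, and C2-O3 joins the ketene carbon to the aldehyde oxygen. No atom leaves, and every atom of both molecules stands in the product. Four further bonds change as drawn. O1-C5 drops to a single bond, C10-C2 drops to a single bond, C7-O3 drops to a single bond, and C5-C10 rises to a double bond.

The product, `[O:9]=[C:2]1[CH:10]=[C:5](c2cccc(Cl)c2)[O:1][C@H:7](C(F)(F)F)[O:3]1`, has a ring of six atoms: C7, O1, C5, C10, C2 and O3. In it, C5 still bears the meta-chlorophenyl ring, and C10 keeps its hydrogen. C2 holds O9 as a carbonyl oxygen, drawn double on both sides of the arrow, and stands between C10 and O3. C7 stands between O1 and O3, with its hydrogen and its trifluoromethyl group, and it is a stereocentre as drawn. At the reacting atoms, then, the groups as drawn are an aryl ring on C5, a trifluoromethyl group on C7, and a hydrogen each on C7 and C10.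

At B3LYP-D3(BJ)/def2-SVP in the gas phase: electronic energies, counted from the complex of the two partners; a bond's progress is the share made of its change in Wiberg bond order between the path's two ends. The barrier comes to 4.0 kcal/mol, the reaction energy to -26.9 kcal/mol. The saddle point has O1-C7 at 2.00 Å (bond order 0.27) and C2-O3 at 2.14 Å (bond order 0.18). 22%: so far, on the mean, the two forming bonds have come at the saddle point; over 91 steps of the class, computed alike, the median is 24%, and the middle eight tenths run from 21% to 31%: this step lies at the lower edge of that span, within a point of its end. Halved at the median of their reaction energies, -23.1 kcal/mol, these steps show a median of 23% at the saddle points of the more downhill half and of 27% in the other half: in this class the bonds have come less far at the saddle points of the more downhill steps; this step is of the more downhill half. Three classes computed alike, in the order of their median reaction energies, each with that median and with the median of how far the bonds have come at its saddle points: 229 steps of the kind a diimide reduction of an alkene: -71.4 kcal/mol, 21%; this step's own class, 91 steps: -23.1 kcal/mol, 24%; 75 steps of the kind a 1,3-shift of a silyl group from nitrogen to oxygen: +4.7 kcal/mol, 50%. On a next step of this step's class allow for 7 points to either side of the class's median: eight of ten or more of its steps lie within that; less far the more downhill that next step is.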